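A: When someone quotes "the barrier" for `N#Cc1c[n:4]c2c(cnn2-c2ccccc2)c1NCCCCN.[CH2:7](C=C)[Br:6]>>C(CCNc1c(c[n+:4](c2n(-c3ccccc3)ncc21)[CH2:7]C=C)C#N)CN.[Br-:6]`, which number do they mean?

B: Two bonds change: N4-C7 forms and C7-Br6 breaks. N4 is the ring nitrogen of the substrate, `C(N)CCCNc1c(C#N)c[n:4]c2n(ncc21)-c1ccccc1`, and C7 is the methylene carbon that bears bromine in the allyl bromide, `C([CH2:7][Br:6])=C`. In the product, `NCCCCNc1c(c[n+:4]([CH2:7]C=C)c2n(ncc12)-c1ccccc1)C#N`, N4 carries a formal positive charge, and Br6 appears as bromide. The aminobutyl chain, the cyano group and the phenyl group are the same on both sides of the arrow. The step is a halide displacement at carbon by a pyridine-type ring nitrogen.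

This step has one saddle point, yet several barriers can be quoted for it. Which kind of energy goes into the number? And where does the count begin?

Let us fix one setting: barriers count from the separate molecules, in gas-phase electronic energy, if nothing else is said. Behind both geometries and energies stands a neural network potential, OrbMol v2. Here the step has a 27.8 kcal/mol barrier in electronic energy above the separate molecules. The barrier rests on a single starting conformer.

Now turn to the kind of energy. The treatment of low modes after Grimme places each vibration's entropy between that of a harmonic oscillator and that of a free rotor, closer to the rotor the softer the vibration, while zero-point energy and enthalpy stay harmonic. In free energy the step has a 41.3 kcal/mol barrier in free energy (298 K, 1 atm, low modes after Grimme) above the isolated molecules. Free energy in place of electronic energy lifts the barrier measured from the isolated molecules by 13.5 kcal/mol.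

Then there is the question of where the count begins. Beside the isolated molecules, the two partners also have a bound pair of their own, a minimum on the reactant side. The same saddle point then shows a 33.5 kcal/mol barrier in electronic energy above the complex of both partners. The electronic barrier is 5.7 kcal/mol higher from the partners' complex than from the separate molecules. In free energy the same saddle point carries a 34.7 kcal/mol barrier in free energy above the two partners' complex. The potential was trained to match ωB97M-V/def2-TZVPD.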